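The bonds to be made in `C[CH:5]=[N+:1]=[N-:7].C[C:8](C)=[N:3]CC#N>>C[C@@H:5]1[N:1]=[N:7][N:3](CC#N)[C:8]1(C)C` are C5-C8 and N7-N3, while C5-N1 and C8-N3 each drop to a single bond. As drawn, from left to right, this step is a 1,3-dipolar cycloaddition of a diazo compound to an imine. The diazo compound `C[CH:5]=[N+:1]=[N-:7]` carries one methyl group and one hydrogen on C5, which is doubly bonded to N1; N1 bears the formal positive charge and the terminal N7 the formal negative charge. The imine `C[C:8](C)=[N:3]CC#N` has two methyl groups on C8, and its N3 carries a cyanomethyl group. The product `C[C@@H:5]1[N:1]=[N:7][N:3](CC#N)[C:8]1(C)C` is a neutral five-membered ring of C5, N1, N7, N3 and C8, and neither nitrogen bears a formal charge any more. In it, C5 holds its methyl group and hydrogen between N1 and C8, and it is the one stereocentre of the drawing. C8 holds its two methyl groups between C5 and N3. N3 has three single bonds: to N7, to C8 and to the methylene carbon of the cyanomethyl group. The structures are the gas-phase ones throughout, and a solvent model is laid on them in single-point calculations; one level serves throughout, B3LYP-D3(BJ)/def2-SVP, and the energies are electronic; a barrier is counted from the separated molecules. From a conductor-like polarizable continuum model of acetonitrile to the SMD (solvation model based on density) continuum model of acetonitrile this step's barrier goes from 14.3 kcal/mol to 14.0 kcal/mol: the change of model shifts the barrier by -0.3 kcal/mol. Taking the 65 counted steps of the class together, this change of model moves the barrier by -0.9 kcal/mol in the median; -1.5 kcal/mol to -0.4 kcal/mol covers eight of ten steps; this step, itself counted, lies above that span. When a further step of the class is taken up, to get the barrier in the SMD model of acetonitrile, take 0.9 kcal/mol off the one in the conductor-like model of acetonitrile, plus or minus 0.6 kcal/mol, the span's greatest distance from the median; the margin is on the shift alone, not on how true either model is; more than half of the median shift is margin here (0.6 kcal/mol of 0.9 kcal/mol): the direction carries to a further step, the size much less so. Taking this step as the case, 14.3 kcal/mol less 0.9 kcal/mol is 13.4 kcal/mol; in the SMD model of acetonitrile the calculation finds 14.0 kcal/mol, and that leaves 0.6 kcal/mol, inside the margin; had nothing been taken off, only 0.3 kcal/mol would lie between the two: this step is served better without the rule; the margin goes by the span's longer side, so a step past the end that lies nearer the median may still be inside it.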